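A: Start with the ring as drawn, `[n:4]1[c:6]([OH:1])[cH:3][nH:5][cH:2]1`. Five atoms: N4, C6, C3, N5, C2. The hydroxyl oxygen O1 sits on C6, next to C3, which carries a hydrogen. N5 carries a hydrogen too, and C2 lies between the two nitrogens.

B: And the product?

A: An open chain, `[N:4](=[C:6]=[CH:3][OH:1])[CH:2]=[NH:5]`. O1 now sits on C3. C6 stands between N4 and C3 with a double bond to each side, and C2 with N5 hangs on N4 as an imine end.

B: So three bonds as drawn. C3-N5 breaks and the ring opens. O1-C6 breaks. O1-C3 forms. The hydroxyl group walks one carbon over.

A: Yes. In the transition state the reacting atoms form a ring of six atoms.

B: What would one expect from the structures alone?

A: The forecaster reasoned that the ring's stabilisation would be lost and that a cumulated carbon would have to be made. It reasoned that the hydroxyl group would have to cross through a three-centre bridge. The forecaster thought the oxygen lone pair could lean into C3 as that carbon lost its bond to N5. It still expected a very high barrier and a strongly uphill step, so the transition state should look like the product.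

B: And the sequence?

A: The forecaster expected the ring bond to go first. It then expected the oxygen to stretch away from C6 while only beginning to reach toward C3, so that the new bond would be completed last. The forecaster pictured two stages through one saddle point: ring opening, then migration.

B: Then follow the path. Conventions before anything else.

A: For the energies, what follows is electronic energy at B3LYP-D3(BJ)/def2-SVP in the gas phase wherever nothing else is named, with each barrier counted from the minimum at the reactant end of the path. For the bonds, by bond order is meant the Wiberg bond order in the IAO basis, by charge the IAO charge.

B: Where do the three bonds stand at the reactant end of the stretch?

A: The calculation gives a point there: 2% into the stretch of the path in which the bonds change, the electronic energy at B3LYP-D3(BJ)/def2-SVP in the gas phase stands at 31.3 kcal/mol above the minimum at the reactant end of the path; O1-C3 is 2.43 Å long (bond order 0.09), O1-C6 is 1.35 Å long (1.08), C3-N5 is 1.74 Å long (0.97).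

B: Next I want the sequence of ring bond and migration.

A: On that, along the path O1-C3 lags behind C3-N5. Likewise along the path O1-C6 lags behind C3-N5.

B: And the two bonds at oxygen against each other?

A: On that pair: the blind forecast that O1-C6 would change before O1-C3 along the path stays open: the calculation does not settle it.

B: Does the path break up into separate phases?

A: On the shape of the path: the forecast that the path would run in two stages does not hold: along the path the bonds change in one stage.

B: Where is the saddle point?

A: The calculation says that the transition state comes at 62% of the stretch of the path in which the bonds change. On its position: the blind forecast that the transition state would be late holds: judged by how far the bond changes have come, the transition state is late.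

B: How high is it?

A: The calculation gives a barrier of 109.9 kcal/mol in electronic energy above the minimum at the reactant end of the path at B3LYP-D3(BJ)/def2-SVP in the gas phase. On the same geometries it gives a barrier of 107.5 kcal/mol in electronic energy above the minimum at the reactant end of the path at ωB97M-V/def2-TZVP//B3LYP-D3(BJ)/def2-SVP in the gas phase.

B: Against the estimate?

A: On the height: the blind forecast of 78.0 kcal/mol for the barrier in electronic energy above the minimum at the reactant end of the path at B3LYP-D3(BJ)/def2-SVP in the gas phase came out 31.9 kcal/mol too low.

B: Finish with the product end. Look at O1 and its two carbons, and at the gap between C3 and N5.

A: The calculation gives this point: 98% into the stretch of the path in which the bonds change, the electronic energy at B3LYP-D3(BJ)/def2-SVP in the gas phase stands at 83.3 kcal/mol above the minimum at the reactant end of the path; O1-C3 is 1.40 Å long (bond order 0.96), O1-C6 is 2.14 Å long (0.13), C3-N5 is 3.66 Å long (0.07).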